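`C/[N+:3]([CH2-:4])=[CH:8]/C#N.C/[CH:6]=[CH:7]/[N+](=O)[O-]>>C[N:3]1[CH2:4][C@@H:6](C)[C@H:7]([N+](=O)[O-])[C@@H:8]1C#N` Of the two new carbon-carbon bonds, the one from the methylene carbon on nitrogen to the methyl-bearing alkene carbon and the one from the cyano-bearing carbon to the nitro-bearing alkene carbon, which has come furthest at the transition state? As drawn, an open chain of carbon, nitrogen and carbon meets a nitroalkene, and a five-membered ring of four carbons and one nitrogen closes. The bonds that form are C8-C7 and C4-C6. In the labelled drawing, partner A is `[CH2-:4]/[N+:3](C)=[CH:8]\C#N`, which bears N3, C4 and C8, and partner B is `C/[CH:6]=[CH:7]/[N+](=O)[O-]`, which bears C6 and C7. The path starts from an assembly of both molecules: at the reactant end of the path the two partners lie side by side in one complex.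

Reactant end of the path, transition state, product end: in that order, the Wiberg orders (IAO basis, at B3LYP-D3(BJ)/def2-SVP) of the bonds that change: C8-C7 0.00, 0.16, 0.95; C4-C6 0.00, 0.33, 0.99; C7-C6 1.85, 1.53, 0.98; C4-N3 1.52, 1.34, 1.00; N3-C8 also changes, from a double to a single bond as drawn. C4 is the methylene carbon on nitrogen, C6 the alkene carbon with the methyl group, C8 the carbon with the cyano group and C7 the carbon with the nitro group; of the bonds that form or break, C4-C6, which forms, has come furthest at the transition state, 34% of its change in bond order, and C8-C7, which forms, least, 16%. A synchronicity of 1 would mean that the bonds that form or break (C8-C7 and C4-C6) have all gone through the same share of their change in bond order at the transition state; it is 0.65, and the bonds that only change their order are not counted in it.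

The IAO charges on the labelled atoms, at B3LYP-D3(BJ)/def2-SVP, in e, again at the reactant end of the path, the transition state and the product end: C8 -0.29, -0.19, -0.03; N3 0.07, 0.03, -0.23; C4 -0.26, -0.22, -0.13; C7 -0.10, -0.15, -0.05; C6 -0.07, -0.11, -0.10. C8 stands between the ring nitrogen N3 and the cyano group, and on the way to the transition state C8 has become more positive by 0.10 e: the largest such shift among the labelled atoms. Most of the shift in charge on the labelled atoms comes after the transition state. For the whole molecule that holds the methyl group on nitrogen and the cyano group, the calculation finds that partner A as a whole bears a net charge of +0.17 e at the transition state: it has given up that much negative charge to the other partner. The transition state that joins C8 to C7 and C4 to C6 has the exo shape, and the computed climb to it is a barrier of 2.7 kcal/mol in electronic energy above the separated molecules at ωB97M-V/def2-TZVP//B3LYP-D3(BJ)/def2-SVP in the gas phase.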